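Take the reaction as drawn and look at what sits on its reacting atoms: `COC(=O)c1ccc([CH2:4][CH2:1][Se@:8](C)=[O:7])cc1>>COC(=O)c1ccc([CH:4]=[CH2:1])cc1.C[Se:8][OH:7]`. The step drawn here, read from left to right, is a selenoxide syn elimination.

What does C4 carry? It is a methylene carbon bonded to the benzene ring, and it holds two hydrogens, one of them named H4. Across the ring, in the para position, stands a methyl ester group. Next to C4 you find C1, a further methylene carbon, and C1 is bonded to Se8. And what does Se8 carry? It has three neighbours as drawn: C1, a methyl group and O7, with O7 joined to it by a double bond. The selenium is drawn as a stereocentre. You are looking at one molecule, with a two-carbon chain between the ring and the selenium.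

Which bonds change? Start from H4. The H4-C4 bond breaks and the H4-O7 bond forms, so this hydrogen passes from carbon to oxygen. The C1-Se8 bond breaks, and the selenium parts from the chain, keeping O7 and its methyl group. The C4-C1 bond rises to a double bond, and the Se8-O7 bond drops to a single bond. The ester group and the ring stand outside the changing bonds.

What comes out? You get two molecules. In the first, the ring bears a vinyl group, with C4 holding one hydrogen and C1 as the methylene end. In the second, Se8 bears the methyl group and a hydroxyl group, made of O7 and the former H4.

The geometries come from B3LYP-D3(BJ)/def2-SVP; the barriers, electronic energies in the gas phase, count from the reactant at its lowest located minimum. This step's barrier reads 23.0 kcal/mol at M06-2X/def2-TZVP and 24.0 kcal/mol at ωB97M-V/def2-TZVP, a move by +1.0 kcal/mol. Over 57 steps of the class, computed alike, that change has a median of +0.8 kcal/mol; its middle eight tenths run from +0.4 kcal/mol to +1.1 kcal/mol: this step lies inside that span. In eight of ten or more of these steps the class's median, added to the barrier at M06-2X/def2-TZVP, gave the barrier at ωB97M-V/def2-TZVP to within 0.4 kcal/mol: on a next step of the class computed alike allow for that much. For this step too the sum came within the allowance: 23.8 kcal/mol, 0.2 kcal/mol from its barrier at ωB97M-V/def2-TZVP; without the median added the miss is 1.0 kcal/mol; this step is one of the 57 steps counted.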